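`CO[c:5]1o[cH:6][cH:3][cH:4]1.Brc1ccc(C[CH:1]=[O:2])cc1`

C5 carries a methoxy group and stands beside the oxygen of a five-membered ring; C6 is the other ring carbon beside that oxygen and bears a hydrogen. C1 is an aldehyde carbon, double-bonded to O2 and joined to a methylene group that leads to a bromophenyl ring. The reaction as drawn is `CO[c:5]1o[cH:6][cH:3][cH:4]1.Brc1ccc(C[CH:1]=[O:2])cc1>>CO[C@:5]12O[C@H:6]([CH:3]=[CH:4]1)[O:2][C@H:1]2Cc1ccc(Br)cc1`. The step drawn here, read from left to right, is a hetero-Diels-Alder reaction of a diene with a heterodienophile. Two bonds form, C5-C1 and C6-O2. C1-O2 drops to a single bond, C5-C4 and C3-C6 drop to single bonds, and C4-C3 rises to a double bond. At the transition state of this exo path the reacting atoms form a ring of six atoms.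

The forecaster reasoned that the methoxy group would push electron density into the ring and help the step. It reasoned that the furan ring would have to give up its ring stabilisation and that a strong carbonyl pi bond would have to go. The forecaster judged that these costs would weigh more than the help from the methoxy group. For the overall energy, two sigma bonds replacing two pi bonds should release energy. The forecaster reasoned that the loss of ring stabilisation and the cost of the bridged skeleton would take back some of that gain. The acetal-type carbons C5 and C6 should return some energy. The forecaster concluded that the step would end exothermic.

To put a figure on the climb, unless something else is named, barriers are counted from the separated molecules and given in electronic energy, in the gas phase, at ωB97M-V/def2-TZVP//B3LYP-D3(BJ)/def2-SVP. The calculation places the saddle point at a barrier of 23.0 kcal/mol above the separated molecules, in electronic energy at ωB97M-V/def2-TZVP//B3LYP-D3(BJ)/def2-SVP in the gas phase. The blind forecast of 29.0 kcal/mol for the barrier in electronic energy above the separated molecules at ωB97M-V/def2-TZVP//B3LYP-D3(BJ)/def2-SVP in the gas phase was 6.0 kcal/mol too high.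

Zero-point energy comes in next, with a barrier of 24.6 kcal/mol above the separated molecules, in electronic energy with zero-point energy at ωB97M-V/def2-TZVP//B3LYP-D3(BJ)/def2-SVP in the gas phase. The enthalpy of activation is the difference in enthalpy between the saddle point and the starting molecules, a heat content that holds the zero-point and thermal energy. That quantity comes to a barrier of 23.8 kcal/mol above the separated molecules, in enthalpy at ωB97M-V/def2-TZVP//B3LYP-D3(BJ)/def2-SVP in the gas phase. Free energy in its harmonic form brings a barrier of 38.6 kcal/mol above the separated molecules, in free energy (harmonic, 1 atm) at ωB97M-V/def2-TZVP//B3LYP-D3(BJ)/def2-SVP in the gas phase. The treatment of the low modes after Grimme brings a barrier of 39.3 kcal/mol above the separated molecules, in free energy (low modes after Grimme, 1 atm) at ωB97M-V/def2-TZVP//B3LYP-D3(BJ)/def2-SVP in the gas phase. A change of standard state gives a barrier of 36.7 kcal/mol above the separated molecules, in free energy (harmonic, 1 M) at ωB97M-V/def2-TZVP//B3LYP-D3(BJ)/def2-SVP in the gas phase and, for the low modes after Grimme, a barrier of 37.4 kcal/mol above the separated molecules, in free energy (low modes after Grimme, 1 M) at ωB97M-V/def2-TZVP//B3LYP-D3(BJ)/def2-SVP in the gas phase.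

The count can also start from a second zero, the complex that the two partners form at the reactant end of the path. Counted from the complex of the two partners the barrier in electronic energy at B3LYP-D3(BJ)/def2-SVP in the gas phase is 9.9 kcal/mol higher than counted from the separated molecules. The depth of the complex is no sharp number here: in a double-zeta basis close partners borrow each other's basis functions, and that lowers both the complex and the transition state by a few kcal/mol against the separated molecules. The saddle point then stands at a barrier of 30.2 kcal/mol above the complex of the two partners, in electronic energy at ωB97M-V/def2-TZVP//B3LYP-D3(BJ)/def2-SVP in the gas phase. The matching count brings a barrier of 33.6 kcal/mol above the complex of the two partners, in free energy (harmonic, 1 atm) at ωB97M-V/def2-TZVP//B3LYP-D3(BJ)/def2-SVP in the gas phase.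

The step has a reaction energy that comes to -3.5 kcal/mol between the separate, relaxed molecules of the two sides, in electronic energy at ωB97M-V/def2-TZVP//B3LYP-D3(BJ)/def2-SVP in the gas phase. The blind forecast of -6.0 kcal/mol for the reaction energy in electronic energy between the separate, relaxed molecules of the two sides at ωB97M-V/def2-TZVP//B3LYP-D3(BJ)/def2-SVP in the gas phase was 2.5 kcal/mol too low. The path has a reaction energy that comes to 3.7 kcal/mol between the minima at the two ends of the path, in electronic energy at ωB97M-V/def2-TZVP//B3LYP-D3(BJ)/def2-SVP in the gas phase. The same path shows a reaction energy that comes to 10.0 kcal/mol between the minima at the two ends of the path, in electronic energy at B3LYP-D3(BJ)/def2-SVP in the gas phase.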